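`[N-:7]=[N+:4]=[O:1].CC(=O)O[C:5]1=[CH:2]CCCC1>>CC(=O)O[C@:5]12CCCC[C@H:2]1[N:7]=[N:4][O:1]2`

On the way to the transition state, is it the middle nitrogen of the three-atom oxide whose charge changes most?

As drawn, a linear nitrogen-nitrogen-oxygen molecule meets the ring double bond of a cyclohexenyl acetate. Two bonds form, O1-C5 and N7-C2, and they close a ring of five atoms onto the carbocycle.

To name the two molecules, partner A is `[N-:7]=[N+:4]=[O:1]`, which bears O1, N4 and N7, and partner B is `CC(=O)O[C:5]1=[CH:2]CCCC1`, which bears C2 and C5. In the calculation, where the path begins, the two partners lie side by side in one complex.

Atom by atom, the IAO charge, at B3LYP-D3(BJ)/def2-SVP, in e at the reactant end of the path, then at the transition state, then at the product end: O1 -0.31, -0.33, -0.31; N4 0.48, 0.28, 0.08; N7 -0.17, -0.15, -0.09; C5 0.17, 0.25, 0.36; C2 -0.19, -0.15, -0.06.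

N4 is the central nitrogen of the oxide, drawn with a formal positive charge between O1 and N7; on the way to the transition state N4 has become more negative by 0.20 e: the largest such shift among the labelled atoms. The enol acetate holds C5, the alkene carbon bonded to the acetate oxygen, and C2, the alkene carbon with one hydrogen, and partner B as a whole bears a net charge of +0.20 e at the transition state: it has given up that much negative charge to the other partner.

The Wiberg bond orders (IAO basis, at B3LYP-D3(BJ)/def2-SVP) of the bonds that change, again at the reactant end of the path, the transition state and the product end: O1-C5 0.00, 0.29, 0.97; N7-C2 0.00, 0.46, 0.97; O1-N4 1.53, 1.37, 0.93; C5-C2 1.84, 1.39, 0.95; N7-N4 2.38, 2.08, 1.99.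

N7 is the terminal nitrogen of the oxide and O1 is its terminal oxygen, each meeting one alkene carbon; among the bonds that form or break the one furthest along at the transition state is N7-C2, which forms, at 48% of its change in bond order; the one least far along is O1-C5, which forms, at 30%. N7-C2 makes up 62% of the stretching of the two forming bonds in the transition state's imaginary mode (482i cm-1): the largest share. Reactant end of the path, transition state, product end: in that order, the sum of the Wiberg orders of the changing bonds that end at one atom: N4 (O1-N4 and N7-N4): 3.91, 3.45, 2.92, the transition state's neither the lowest nor the highest of the three by as much as 0.10.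

For the addition of the oxide across the C5-C2 alkene the computed result is a 30.5 kcal/mol barrier in electronic energy above the separated molecules at ωB97M-V/def2-TZVP//B3LYP-D3(BJ)/def2-SVP in the gas phase.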